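The forecaster had the structures and the bonds that change, and no number of any kind. The reaction it looked at is `Clc1ccc([C:3]#[N+:4][S-:7])cc1.CS[C:8]#[C:6]C>>CS[c:8]1[c:3](-c2ccc(Cl)cc2)[n:4][s:7][c:6]1C`.

The step drawn here, read from left to right, is a 1,3-dipolar cycloaddition of a nitrile sulfide to an alkyne.

Partner A is `[S-:7][N+:4]#[C:3]c1ccc(Cl)cc1`, which bears C3, N4 and S7, and partner B is `C[C:6]#[C:8]SC`, which bears C6 and C8. C3 carries the para-chlorophenyl ring, C8 the methylthio group and C6 the methyl group. C3-C8 and S7-C6 are the two bonds that form. The drawn product has a five-membered ring.

What barrier should such a step have, seen from the structures alone? The forecaster reasoned that a nitrile sulfide was a high-energy dipole with a small gap between its frontier orbitals. It expected the methylthio group to activate the alkyne. It thought both points should ease the climb from the complex. It expected some cost from bending the linear dipole and from pressing the methylthio group against the incoming aryl ring. The forecaster inferred a number for the barrier from these points.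

How long should the two new contacts be? The forecaster reasoned that the electrophilic nitrile carbon would meet the alkyne, so C3-C8 should be the shorter contact. It thought the large sulfur atom would form a long bond, and that S7-C6 would stand at a clearly greater distance.

Would the transition state sit nearer the reactants or the product? The forecaster reasoned that closing the ring should release a great deal of energy. It concluded that both bonds would still be long and that the transition state would be early.

Now the calculation, and first the carbon-carbon contact. The optimised saddle point has C3-C8 measuring 2.36 Å at the transition state. The forecast of 2.25 Å for C3-C8 came out 0.11 Å too short, which counts as a hit. The contact to sulfur comes next. The same structure has S7-C6 measuring 2.67 Å. The forecast of 2.60 Å for S7-C6 came out 0.07 Å too short, which counts as a hit. For comparison, the product carries C3-C8 measuring 1.45 Å at the product end of the path and S7-C6 measuring 1.73 Å.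

What does reaching that structure cost? Barriers are counted from the complex of the two partners; unless something else is named they are given in electronic energy, in the gas phase, at ωB97M-V/def2-TZVP//B3LYP-D3(BJ)/def2-SVP. The cost breaks into two distortions and an interaction. The electronic distortion energy of partner B at B3LYP-D3(BJ)/def2-SVP in the gas phase, 11.6 kcal/mol, is smaller than that of partner A, 13.1 kcal/mol. The 13.1 kcal/mol of electronic energy to distort partner A, the 11.6 kcal/mol of electronic energy to distort partner B and the electronic interaction energy of -17.1 kcal/mol between them add up to the barrier of 7.6 kcal/mol in electronic energy above the separated molecules at B3LYP-D3(BJ)/def2-SVP in the gas phase. The step itself faces an 18.4 kcal/mol barrier in electronic energy above the complex of the two partners at ωB97M-V/def2-TZVP//B3LYP-D3(BJ)/def2-SVP in the gas phase. The blind forecast of 14.0 kcal/mol for the barrier in electronic energy above the complex of the two partners at ωB97M-V/def2-TZVP//B3LYP-D3(BJ)/def2-SVP in the gas phase came out 4.4 kcal/mol too low. Across the whole step, the calculation arrives at a reaction energy in electronic energy between the minima at the two ends of the path at ωB97M-V/def2-TZVP//B3LYP-D3(BJ)/def2-SVP in the gas phase that comes to -77.7 kcal/mol.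

How far have the bonds come by the saddle point? By bond order is meant the Wiberg bond order in the IAO basis, by charge the IAO charge, at B3LYP-D3(BJ)/def2-SVP. The two new bonds show a C3-C8 bond order of 0.21 at the transition state and an S7-C6 bond order of 0.24. The bonds inside the partners show a C3-N4 bond order of 2.19 and a C8-C6 bond order of 2.46. Along the path, C3-C8 has made 18% of its change in bond order, and S7-C6 has made 20% of its change in bond order. Set side by side, S7-C6 and C3-C8 are about equally far along at the transition state. Over the whole path, the path runs in one stage. The blind forecast that the transition state would be early holds: the saddle point is early.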